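Note to self on this one step: `CC(C)C[C@@H](C[N@@H+:2](CC(=O)O)[C@@:5](Oc1ccccc1)(OC(C)(C)C)[O-:9])NC(=O)[C@H]1CCC(=O)N1.[O:8]=[c:6]1[nH:11]cccc1>>N1[C@H](CCC1=O)C(N[C@@H](CC(C)C)C[N:2]([C@:5]([OH:9])(OC(C)(C)C)Oc1ccccc1)CC(O)=O)=O.c1ccc[n:11][c:6]1[OH:8]`

The forecaster thought the separated charges would put the reactants very high in energy. It judged the alkoxide oxygen O9 a strong base and the ammonium nitrogen N2 unusually acidic. It reasoned that neutralising the charges should pay far more than turning the lactam into the lactim. The step should then be strongly downhill, with an early, low transition state. The forecaster expected little reorganisation to be needed. It also expected zero-point loss of the two stretching modes to bring the free-energy barrier down further. For H2, the forecaster pictured a place between N2 and O8 at the saddle point. It reasoned that the saddle point would be early for this proton, so H2 should sit somewhat closer to N2.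

Now back to the drawing. In the substrate, N2 carries H2 and a formal positive charge, and O9 on C5 carries a formal negative charge. In the pyridone, N11 carries H11, and O8 sits on C6. In the products, the former H11 is on O9 and the former H2 is on O8. So O9-H11 and H2-O8 form, while N2-H2 and N11-H11 break.

The step is a proton relay through 2-pyridone which converts a zwitterionic tetrahedral adduct into the neutral form.

Behind both energies and geometries stands OrbMol v2 (a neural network potential).

Convention for all the energies here: the zero is the starting minimum, with gas-phase free energy (1 atm, 298 K, Grimme's treatment of low modes); at the start of the path the molecules form one complex.

Energies next. The whole step comes with a reaction energy of 1.2 kcal/mol, between the two end minima, with the products together as one complex. At this level and from this zero, the step is slightly uphill, so the guess that it would be strongly downhill did not hold. The calculation puts the step at a 5.4 kcal/mol barrier. The blind guess of 3.0 kcal/mol for the barrier proved 2.4 kcal/mol too low. The start is one located arrangement of the partners, in one conformer, which need not be the lowest.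

Now the geometry, picture by picture. The reactant side has N2-H2 at 1.05 Å at the start of the path and an N11-H11 distance of 1.03 Å at the reactant end of the path. The product side has O9-H11 of length 1.00 Å at the path's product end and an H2-O8 distance of 0.99 Å in the path's last minimum.

Then the saddle point, with H11 taken on its own. The optimised structure shows N11-H11 at 1.10 Å in the transition state and an O9-H11 distance of 1.47 Å at the transition state.

One definition is needed for the remaining comparison: GFN2-xTB supplied the Wiberg bond orders. For H11, the saddle point shows N11-H11 with a bond order of 0.68 at the saddle point and O9-H11 with a bond order of 0.20. The two carbon-oxygen bonds in question are C5-O9 with a bond order of 1.19 and O8-C6 with a bond order of 1.29. Around H2 there are N2-H2 with a bond order of 0.23 and H2-O8 with a bond order of 0.62.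

Last come the distances around H2. The nitrogen side has N2-H2 of length 1.50 Å at the saddle. The guess of 1.22 Å for N2-H2 lay 0.28 Å too short. The oxygen side has H2-O8 measuring 1.09 Å in the transition structure. The forecast of 1.30 Å for H2-O8 lay 0.21 Å too long. The potential stands in for ωB97M-V/def2-TZVPD. To match DFT on steps of this kind, the energy of the saddle point was lowered by three tenths of a kcal/mol. Not drawn is a hydrogen bond at the start and at the transition state, from a hydrogen on nitrogen of the substrate to O9.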